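`Fc1c(F)c(F)c([N:9]=[N+:3]=[N-:1])c(F)c1F.C/[CH:2]=[CH:6]\[N+](=O)[O-]`

The ring where the bonds change has five atoms at the transition state: N9, N3 and N1 from the azide, C2 and C6 from the alkene. The step as drawn: `Fc1c(F)c(F)c([N:9]=[N+:3]=[N-:1])c(F)c1F.C/[CH:2]=[CH:6]\[N+](=O)[O-]>>C[C@H:2]1[N:1]=[N:3][N:9](c2c(F)c(F)c(F)c(F)c2F)[C@H:6]1[N+](=O)[O-]`. The step drawn here, read from left to right, is a 1,3-dipolar cycloaddition of an azide to an alkene. N9 carries the pentafluorophenyl ring, C6 the nitro group and C2 the methyl group. Two bonds form, N9-C6 and N1-C2, and the product holds a five-membered ring. C6-C2 drops to a single bond. N9-N3 drops to a single bond.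

How high is the barrier of this one saddle point? What becomes of the number when the kind of energy changes, and what when the count starts somewhere else?

Baseline for these notes: the level is ωB97M-V/def2-TZVP//B3LYP-D3(BJ)/def2-SVP in the gas phase, the energies are given in electronic energy and a barrier is counted from the separated molecules, unless something else is named. For the saddle point the calculation gives a barrier of 16.6 kcal/mol in electronic energy above the separated molecules at ωB97M-V/def2-TZVP//B3LYP-D3(BJ)/def2-SVP in the gas phase.

Now walk up the kinds of energy. Next on the ladder stands a barrier of 18.1 kcal/mol in electronic energy with zero-point energy above the separated molecules at ωB97M-V/def2-TZVP//B3LYP-D3(BJ)/def2-SVP in the gas phase. Then comes a barrier of 17.4 kcal/mol in enthalpy above the separated molecules at ωB97M-V/def2-TZVP//B3LYP-D3(BJ)/def2-SVP in the gas phase. The step to free energy brings a barrier of 32.1 kcal/mol in free energy (harmonic, 1 atm) above the separated molecules at ωB97M-V/def2-TZVP//B3LYP-D3(BJ)/def2-SVP in the gas phase. The treatment of low modes after Grimme places each vibration's entropy between that of a harmonic oscillator and that of a free rotor, the softer the vibration the closer to the rotor, and it leaves zero-point energy and enthalpy harmonic. That treatment leaves us with a barrier of 32.9 kcal/mol in free energy (low modes after Grimme, 1 atm) above the separated molecules at ωB97M-V/def2-TZVP//B3LYP-D3(BJ)/def2-SVP in the gas phase. The standard state is the last switch on this ladder. Back with harmonic modes, the saddle point sits at a barrier of 30.2 kcal/mol in free energy (harmonic, 1 M) above the separated molecules at ωB97M-V/def2-TZVP//B3LYP-D3(BJ)/def2-SVP in the gas phase. The low-mode treatment at that standard state puts it at a barrier of 31.0 kcal/mol in free energy (low modes after Grimme, 1 M) above the separated molecules at ωB97M-V/def2-TZVP//B3LYP-D3(BJ)/def2-SVP in the gas phase.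

All of those start from the two molecules apart. The two partners also form a complex, and that minimum is a starting point of its own. From there the saddle point stands at a barrier of 23.7 kcal/mol in electronic energy above the complex of the two partners at ωB97M-V/def2-TZVP//B3LYP-D3(BJ)/def2-SVP in the gas phase. The same zero in enthalpy has a barrier of 23.0 kcal/mol in enthalpy above the complex of the two partners at ωB97M-V/def2-TZVP//B3LYP-D3(BJ)/def2-SVP in the gas phase. Free energy from that zero, with harmonic modes, gives a barrier of 27.5 kcal/mol in free energy (harmonic, 1 M) above the complex of the two partners at ωB97M-V/def2-TZVP//B3LYP-D3(BJ)/def2-SVP in the gas phase.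

How far apart do the two zeros lie? Counted from the complex of the two partners the barrier in electronic energy at B3LYP-D3(BJ)/def2-SVP in the gas phase is 10.4 kcal/mol higher than counted from the separated molecules. One caution: in a basis of this size each partner borrows the other's basis functions once the two are close, which lowers the complex and the transition state by a few kcal/mol against the separated molecules (basis-set superposition).

Where does the step lead? The path closes with a reaction energy of -18.9 kcal/mol in electronic energy between the minima at the two ends of the path at B3LYP-D3(BJ)/def2-SVP in the gas phase. The same two ends show a reaction energy of -26.7 kcal/mol in electronic energy between the minima at the two ends of the path at ωB97M-V/def2-TZVP//B3LYP-D3(BJ)/def2-SVP in the gas phase.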